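`O=[C:2]=[CH:1]Cl.COC(=O)OC[CH:7]=[O:6]>>COC(=O)OC[C@H:7]1[C@@H:1](Cl)[C:2](=O)[O:6]1`

`O=[C:2]=[CH:1]F.COC(=O)OC[CH:7]=[O:6]>>COC(=O)OC[C@@H:7]1[C@H:1](F)[C:2](=O)[O:6]1`

The pair shown is made of two reactions of a single class: each time, from left to right as drawn, a [2+2] cycloaddition of a ketene with a carbonyl compound to a beta-lactone.

Both reactions share one partner on the left-hand side, the aldehyde `COC(=O)OC[CH:7]=[O:6]`, in which C7 and O6 make up the carbonyl group and a carbonate chain hangs on C7. Beside it stands a ketene: `O=[C:2]=[CH:1]Cl` in the chloro member, `O=[C:2]=[CH:1]F` in the fluoro member. In each ketene, C2 carries a double bond to C1 and a double bond to its own oxygen. The right-hand side of each reaction is a single molecule, the beta-lactone `COC(=O)OC[C@@H:7]1[O:6][C:2](=O)[C@@H:1]1Cl` in the chloro member and `COC(=O)OC[C@H:7]1[O:6][C:2](=O)[C@H:1]1F` in the fluoro member. Each lactone ring holds four atoms. The right-hand side has two bonds that the left-hand side lacks: C1-C7 forms and C2-O6 forms. In the same reactions, C1-C2 drops to a single bond, and C7-O6 drops to a single bond. The ring thus runs from C1 through C2, O6 and C7 back to C1. The one group that is changed is the halogen: chlorine in the chloro member, fluorine in the fluoro member. On the left-hand side it sits on C1, the end carbon of the ketene, itself an atom whose bonds change and next to C2. On the right-hand side it sits on the same atom, now a ring carbon bonded to both C2 and C7.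

The same structures, those optimised at B3LYP-D3(BJ)/def2-SVP, are used at both levels; gas phase and electronic energy are common to the four reaction energies; either member's reaction energy is a difference between the separate, relaxed molecules of the two sides: right-hand side less left-hand side; lower means more negative or less positive, and a lower member is named only where the two differ by more than 1.0 kcal/mol. The chloro member has a reaction energy of -37.2 kcal/mol at M06-2X/def2-TZVP, the fluoro member one of -44.5 kcal/mol; the two differ by 7.3 kcal/mol, with the fluoro member the lower. The reaction energies at ωB97M-V/def2-TZVP are -38.5 kcal/mol (the chloro member) and -45.6 kcal/mol (the fluoro member); the fluoro member's reaction energy is the lower of the two, by 7.1 kcal/mol. The difference, the fluoro member's reaction energy less the chloro member's, is what a formal exchange would cost or give: the fluoro member's reaction forwards together with the chloro member's backwards. The step from M06-2X/def2-TZVP to ωB97M-V/def2-TZVP changes the reaction energy of the chloro member by -1.3 kcal/mol and that of the fluoro member by -1.1 kcal/mol: the difference goes from -7.3 kcal/mol to -7.1 kcal/mol, a change of 0.2 kcal/mol. For 461 counted pairs from 357 reactions of the class, signs aside, the median is 1.6 kcal/mol for a reaction energy's shift and 0.3 kcal/mol for a difference's change, and 0.5 kcal/mol bounds the change in eight pairs out of ten; for the 388 pairs that can be ranked at M06-2X/def2-TZVP, the ranking at ωB97M-V/def2-TZVP is the same in 384, reversed in none and too close to call in 4; this pair is one of the pairs counted for the class. In the case of one more pair from this class, the difference at M06-2X/def2-TZVP serves as the estimate at ωB97M-V/def2-TZVP, to within 0.5 kcal/mol eight times out of ten; the ranking is kept in 384 of 388 ranked pairs; one reaction energy alone shifts by 1.6 kcal/mol in the median, at least double the 0.3 kcal/mol of a difference; whether either level is right in itself, these counts do not say. Carried over unchanged, this pair's difference would be off by 0.2 kcal/mol, within the 0.5 kcal/mol allowed; and the fluoro member keeps the lower reaction energy from M06-2X/def2-TZVP to ωB97M-V/def2-TZVP.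

How often such an estimate holds was counted on some computed cases of the class; for further cases it may hold less often.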